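The question: trace the step `C[SiH:3](C)[CH2:9]/[CH:7]=[CH:4]/C(=O)C(F)(F)F>>C[SiH:3](C)[C@H:4](C(=O)C(F)(F)F)[CH:7]=[CH2:9]` along its path, and say where the transition state lies and how the changing bonds are ordered.

The answer starts at the reactant end of the path. There Si3 is a silicon atom carrying two methyl groups and one hydrogen, and its fourth bond goes to C9, a methylene carbon. C9 is joined by a single bond to C7, and C7 by a double bond to C4. C4 carries one hydrogen and a carbonyl group, and the carbonyl carbon in turn bears a trifluoromethyl group. On the other side of the arrow, Si3 is bonded to C4, C4 still carries the carbonyl group, and C7 is doubly bonded to C9, a methylene end.

As drawn, from left to right, this step is a 1,3-silyl shift of an allylsilane.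

Reading the two drawings against each other, Si3-C4 forms and Si3-C9 breaks. C9-C7 rises to a double bond, and C7-C4 drops to a single bond. The carbonyl group stands on C4 on both sides of the arrow, and the methyl groups stay on Si3. So the silicon atom has to pass from one end of the chain C9, C7, C4 to the other end. The drawings fix the two ends of the path and leave open what happens between them.

To follow the path, two conventions are needed. Energies are given in electronic energy at B3LYP-D3(BJ)/def2-SVP in the gas phase, unless something else is named, and a barrier is counted from the minimum at the reactant end of the path. Also, bond orders are Wiberg bond orders in the IAO basis.

The atom to watch along the path is Si3, with its distances to C9 and C4. 49% into the stretch of the path in which the bonds change, the electronic energy at B3LYP-D3(BJ)/def2-SVP in the gas phase stands at 37.6 kcal/mol above the minimum at the reactant end of the path; Si3-C4 is 2.54 Å long (bond order 0.11), Si3-C9 is 2.41 Å long (0.29).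

Where does the transition state lie? The transition state comes at 61% of the stretch of the path in which the bonds change.

How high is the barrier there? The climb comes out as a 39.0 kcal/mol barrier in electronic energy above the minimum at the reactant end of the path at B3LYP-D3(BJ)/def2-SVP in the gas phase. Beside it stands a 39.0 kcal/mol barrier in electronic energy above the minimum at the reactant end of the path at ωB97M-V/def2-TZVP//B3LYP-D3(BJ)/def2-SVP in the gas phase.

How far have the bonds at Si3 come at that saddle point? The two forming and breaking bonds have made 54% of their change in bond order at the transition state, on average: by that measure (under 40% early, over 60% late) it is central; where it lies on the way, in per cent of the stretch, is another measure.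

Which of the two has moved further there? At the transition state, Si3-C4 is less advanced than Si3-C9.

Do the two bonds at Si3 change together or one after the other? Along the path Si3-C9 changes before Si3-C4.

At what point of the stretch does each reach half of its change? Si3-C9 reaches half of its change at 39% of the stretch of the path in which the bonds change, and Si3-C4 reaches half of its change at 75% of that stretch.

The path runs in one stage.

The next place to look is Si3-C4. 97% into the stretch of the path in which the bonds change, the electronic energy at B3LYP-D3(BJ)/def2-SVP in the gas phase stands at 23.0 kcal/mol above the minimum at the reactant end of the path; Si3-C4 is 2.03 Å long (bond order 0.65), Si3-C9 is 2.96 Å long (0.02). The point at 97% of that stretch is not the path's end: its energy stands 19.6 kcal/mol above the minimum at the product end of the path. The step has a reaction energy of 3.4 kcal/mol in electronic energy between the minima at the two ends of the path at B3LYP-D3(BJ)/def2-SVP in the gas phase.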